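`O=C1CC[N+:8](=[CH2:1])[N-:3]1.C[Si](C)(C)[C:5]#[CH:2]>>C[Si](C)(C)[C:5]1=[CH:2][N:3]2C(=O)CC[N:8]2[CH2:1]1`

`O=C1CC[N+:8](=[CH2:1])[N-:3]1.FC(F)(F)c1ccc([C:5]#[CH:2])cc1>>O=C1CC[N:8]2[CH2:1][C:5](c3ccc(C(F)(F)F)cc3)=[CH:2][N:3]12`

Each of the two reactions drawn here, read from left to right, is a 1,3-dipolar cycloaddition of an azomethine imine to an alkyne.

The trimethylsilyl member and the 4-(trifluoromethyl)phenyl member start from one and the same azomethine imine. Its ring has five members: two nitrogens, two methylene carbons and a carbonyl carbon. N8 bears the formal positive charge and a double bond to the exocyclic methylene carbon C1; N3, bonded to N8 and to the carbonyl carbon, bears the formal negative charge. The partner in each reaction is a terminal alkyne, in which C2 carries a hydrogen and C5 carries the substituent. Two bonds form in both reactions, C1-C5 and N3-C2. As drawn, no bond breaks outright: C1-N8 drops to a single bond, and C5-C2 passes from the triple bond of the alkyne to a double bond. The one group that is changed is the substituent on C5: a trimethylsilyl group, joined through silicon, in the trimethylsilyl member; a 4-(trifluoromethyl)phenyl group, joined through a ring carbon, in the 4-(trifluoromethyl)phenyl member, with the trifluoromethyl group para to that carbon. This group therefore stands directly on an atom at which a new bond forms. Each product is a bicycle of two five-membered rings that share a nitrogen-nitrogen bond. In the new ring, C5 lies between C1 and C2, and its substituent stands on that ring.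

The barriers are given in electronic energy, all of them at B3LYP-D3(BJ)/def2-SVP; a barrier means, for both members, the height above the separated molecules; both media use one set of geometries, optimised in the gas phase; at 1.0 kcal/mol or less a gap counts as too close to call. In the gas phase the barrier is 3.6 kcal/mol for the trimethylsilyl member and 6.0 kcal/mol for the 4-(trifluoromethyl)phenyl member: the trimethylsilyl member has the lower barrier, by 2.4 kcal/mol. In a conductor-like polarizable continuum model of acetonitrile the calculation gives 9.1 kcal/mol for the trimethylsilyl member and 11.3 kcal/mol for the 4-(trifluoromethyl)phenyl member; the gap is 2.2 kcal/mol, and the lower barrier is the trimethylsilyl member's. From the gas phase to the conductor-like model of acetonitrile the trimethylsilyl member's barrier moves by +5.5 kcal/mol and the 4-(trifluoromethyl)phenyl member's by +5.3 kcal/mol; the gap, the 4-(trifluoromethyl)phenyl member's barrier less the trimethylsilyl member's, goes from +2.4 kcal/mol to +2.2 kcal/mol: a move of 0.2 kcal/mol. For the 150 pairs counted in this class, which 171 reactions make up, the median size of a barrier's move is 3.3 kcal/mol, that of a gap's move 0.6 kcal/mol; 1.2 kcal/mol or less is the move of eight gaps in ten; of the 104 pairs whose gap is called in the gas phase, the order in the conductor-like model of acetonitrile is the same in 83, the reverse in none and too close to call in 21; this pair is one of those counted. When a further pair of the class is taken up, the gap in the conductor-like model of acetonitrile is estimated as the gap in the gas phase, plus or minus 1.2 kcal/mol in eight cases of ten; the barriers themselves move at least twice as far: 3.3 kcal/mol in the median against 0.6 kcal/mol; these numbers leave aside how near the continuum model comes to the truth. Here the gap moves by 0.2 kcal/mol, which is within the allowance of 1.2 kcal/mol; and the order stands: the lower barrier is the trimethylsilyl member's in the gas phase and in the conductor-like model of acetonitrile.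

How often such an estimate holds was counted on some computed cases of the class; for further cases it may hold less often.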